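The question: in the step `C/[C:3](CC#N)=[S+:8]\[O-:9].COC(=O)[CH:2]=[CH2:5]>>COC(=O)[C@@H:2]1[C@@:3](C)(CC#N)[S:8][O:9][CH2:5]1`, which bonds change, what does the transition state look like, and how high is the barrier?

The bonds to be made are C3-C2 and O9-C5. None has to be broken as drawn: C3-S8 drops to a single bond, and C2-C5 drops to a single bond. S8-O9 is drawn as a single bond on both sides of the arrow, but its atoms do not stay as they were: S8 carries a formal positive charge and O9 a formal negative charge in the reactant, and neither carries a formal charge in the product.

The structures show where these changes come from. C3, S8 and O9 make up a three-atom unit, with C3 doubly bonded to S8 and S8 singly bonded to O9. C3 also bears a methyl group and a cyanomethyl group. The other reactant, methyl acrylate, brings the two-atom unit C2 and C5, joined by a double bond. C2 bears the ester group, and C5 is the methylene end.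

The ends of the three-atom unit are C3 and O9, and the ends of the two-atom unit are C2 and C5, so each end gains one new partner: C3 bonds to C2, and O9 bonds to C5. Reading round the product as drawn, C3 is bonded to S8, S8 to O9, O9 to C5, C5 to C2, and C2 to C3, so a five-membered ring closes. C3 ends with four single bonds, and C2 and C3 are both stereocentres in the drawn product. The ester and cyano groups pass through unchanged.

C3-C2 and O9-C5 form in the same step. At the transition state the reacting atoms C2, C3, S8, O9 and C5 form a ring of five atoms, and this transition state is exo, with the ester carbonyl group s-trans to the reacting C2-C5 double bond.

No structure was relaxed in a solvent: each number there rests on single points at the gas-phase geometries and is set against the gas phase; energies are electronic, at B3LYP-D3(BJ)/def2-SVP, the barrier counted from the complex of the two partners; 0.5 kcal/mol or less counts as about the same.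

The calculation gives this step a barrier of 17.5 kcal/mol in the gas phase.

C2 carries the ester group in both methyl acrylate and the product.

In acetonitrile the conductor-like model raises the barrier by 1.1 kcal/mol and SMD raises it by 0.5 kcal/mol: the second counts as about the same as in the gas phase.

C5 is a methylene end in methyl acrylate and a ring methylene bonded to O9 in the product.

In toluene the conductor-like model raises the barrier by 0.6 kcal/mol and SMD raises it by 0.3 kcal/mol: the second counts as about the same as in the gas phase.

C3 carries its methyl and cyanomethyl groups on both sides of the arrow.

Acetonitrile and toluene leave the barrier about where the other does, 0.5 kcal/mol apart, both in the conductor-like model.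

The charges are IAO charges.

The labelled atoms are C3, S8 and O9 of the three-atom unit and C2 and C5 of methyl acrylate, and the bonds that change at them as drawn are C3-C2, O9-C5, C3-S8 and C2-C5, while S8-O9 is drawn single on both sides and its atoms lose their formal charges.

Signs aside, the labelled atoms bear 0.50 e less charge at the transition state than at the reactant end of the path.

In every 100 steps computed alike whose labelled atoms bear over 0.10 e less charge, signs aside, at the transition state, acetonitrile in the conductor-like model lowers the barrier in 31, raises it in 34 and leaves it about the same in 35: this step belongs to the 34 with the higher barrier; in SMD acetonitrile leaves this step's barrier about the same. Oxidised sulfur needs a larger basis than def2-SVP. This step's gas-phase barrier is better taken from ωB97M-V/def2-TZVP, which on the same geometries gives 25.8 kcal/mol.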